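The diazo compound `CC(=O)[CH:1]=[N+:4]=[N-:9]` carries an acetyl group and one hydrogen on its carbon C1, which is joined to the central nitrogen N4 and through it to the terminal nitrogen N9. The second molecule, `C[C:2]1=[C:3](C)C(=O)OC1=O`, is a five-membered cyclic anhydride whose ring double bond joins C2 and C3. Each of these two carbons bears a methyl group and one carbonyl carbon of the ring, and the two carbonyl carbons are linked through the ring oxygen. Neither C2 nor C3 carries a hydrogen.

Two bonds form, C1-C2 and N9-C3, and the C2-C3 and C1-N4 double bonds drop to single bonds. The new ring holds C1, N4, N9, C3 and C2, and it is fused to the anhydride along C2-C3. Both paths make these bonds. Path 1 leads to `CC(=O)[C@H:1]1[N:4]=[N:9][C@:3]2(C)C(=O)OC(=O)[C@:2]12C` and path 2 to `CC(=O)[C@@H:1]1[N:4]=[N:9][C@:3]2(C)C(=O)OC(=O)[C@:2]12C`. The two products differ only in the configuration at C1, the carbon that bears the acetyl group.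

From the structures alone, the forecaster reasoned that the two paths would differ in what the acetyl group on C1 faced. The forecaster mistakenly thought that on path 1 the acetyl group would lie over the flat anhydride ring and interact weakly with its carbonyl groups; that path's drawn product in fact has the acetyl group cis to the methyl group on C2. It argued, by the same mistake, that on path 2 the acetyl group would be pressed against the methyl group on C2 near the forming C1-C2 bond, and that this contact would carry a real penalty; that path's drawn product has the acetyl group on the side of the anhydride ring instead. The forecaster expected that path 1 would have the lower barrier, and it judged that the gap could be given as a figure.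

Barriers are counted from the separated molecules; unless something else is named they are given in electronic energy, in the gas phase, at ωB97M-V/def2-TZVP//B3LYP-D3(BJ)/def2-SVP. The blind forecast that path 1 would have the lower barrier holds: the barrier in electronic energy above the separated molecules at ωB97M-V/def2-TZVP//B3LYP-D3(BJ)/def2-SVP in the gas phase on path 1, 19.1 kcal/mol, is lower than that on path 2, 20.4 kcal/mol. On the size of the separation, the blind forecast of 1.5 kcal/mol for the gap by which path 1 would lie below the other, both barriers taken in electronic energy above the separated molecules at ωB97M-V/def2-TZVP//B3LYP-D3(BJ)/def2-SVP in the gas phase, came out 0.2 kcal/mol too large, which counts as a hit.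

The two transition states come next. Each holds the reacting atoms in a ring of five atoms and has a carbonyl group s-cis to the reacting double bond beside it. The optimised structure of path 1 has C1-C2 at 2.16 Å and N9-C3 at 2.10 Å at the transition state of path 1. Path 2 comes to C1-C2 at 2.14 Å and N9-C3 at 2.15 Å at the transition state of path 2. Set against each other, the barrier in electronic energy above the separated molecules at ωB97M-V/def2-TZVP//B3LYP-D3(BJ)/def2-SVP in the gas phase of path 1 lies 1.3 kcal/mol below that of path 2. Path 1 is favoured over path 2, of the paths computed.

What then sets the two saddle points apart? The bond orders are of Wiberg's kind, in the IAO basis, at B3LYP-D3(BJ)/def2-SVP. The two paths are about the same in the C1-C2 distance, the share of its change in bond order that C1-C2 has made and the share of its change in bond order that N9-C3 has made, all at the transition state. Within path 1, at the transition state of path 1, C1-C2 and N9-C3 are about equally far along. The transition state is central in both paths. Turning to the one distance that separates the two structures, N9-C3 at the transition state of path 2, 2.15 Å, is longer than that bond at the transition state of path 1, 2.10 Å.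

For the two products, the reaction energy in electronic energy between the separate, relaxed molecules of the two sides at ωB97M-V/def2-TZVP//B3LYP-D3(BJ)/def2-SVP in the gas phase on path 2, -19.9 kcal/mol, and that on path 1, -20.4 kcal/mol, are about the same. Last comes the pair of barriers at the level of the geometries. The barrier in electronic energy above the separated molecules at B3LYP-D3(BJ)/def2-SVP in the gas phase on path 2, 15.9 kcal/mol, is higher than that on path 1, 14.6 kcal/mol.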